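`C=[C:3]([C:5](=O)O)[C:6](C)=[O:9]`

The ring in which the bonds change holds four atoms at the saddle point, C3, C5, O9 and C6, and the step that passes through it is `C=[C:3]([C:5](=O)O)[C:6](C)=[O:9]>>C=[C:3]=[C:6](C)[O:9][C:5](=O)O`. Sorted by what happens to the bonds, this step stands with steps that start from one molecule, from two public data sets, recomputed at one level, in which likewise a carbon-oxygen bond forms, a carbon-carbon bond breaks, a carbon-carbon single bond becomes a double bond and a carbon-oxygen double bond becomes a single bond. In the steps of one class the same bonds change and the same ones share an atom; the members have at most 10 non-hydrogen atoms. The reactant is an unsaturated carboxylic acid that also carries an acetyl group on its alkene carbon. That carbon is C3: it has a double bond to the methylene end, a single bond to the carboxyl carbon C5 and a single bond to the ketone carbon C6. C5 bears a carbonyl oxygen and a hydroxyl group. C6 bears a methyl group and is double-bonded to the ketone oxygen O9. C5 and C6 are both joined to C3, so the path from C5 to O9 in the reactant runs through C3 and C6. In the step, C5-O9 forms and C5-C3 breaks, which places the carboxyl carbon on O9 in place of C3. In the same step, C6-C3 rises to a double bond and C6-O9 drops to a single bond. The product is an allene: C3 now bears double bonds to the methylene carbon and to C6, and O9 links C6 to C5 as the ester oxygen of a carbonic acid monoester. The two barriers are taken from the minimum at the reactant end of the path; one level serves throughout, B3LYP-D3(BJ)/def2-SVP in the gas phase, for geometries and harmonic frequencies too; in this class one molecule passes through the saddle point. The zero-point energy is the vibrational energy left at absolute zero; the saddle point's share less the starting point's is added to the electronic barrier. With zero-point energy the barrier of this step reads 65.0 kcal/mol, in electronic energy 67.4 kcal/mol: they differ by the correction, -2.4 kcal/mol. 244 steps counted for the class: a median correction of -2.4 kcal/mol, four in five between -3.3 kcal/mol and -1.3 kcal/mol; this step's correction lies inside that range. With only the electronic barrier of a further step in hand: take off 2.4 kcal/mol, keep 1.1 kcal/mol as margin; at least four of five counted steps lay inside. Here: 65.0 kcal/mol with the median correction, 65.0 kcal/mol by the calculation: 0.0 kcal/mol apart, inside the margin.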